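Read `C[NH:7][CH2:5][C@H:2](N)[CH:8]=O>>N[CH:2]=[CH2:5].C[NH:7][CH:8]=O` for the bonds that have to be made and broken: N7-C8 forms, C2-C8 breaks, C5-N7 breaks, and C2-C5 rises to a double bond. The steps of one class all share one pattern of changing bonds between the same elements; in this step a carbon-nitrogen bond forms, a carbon-carbon bond breaks, a carbon-nitrogen bond breaks and a carbon-carbon single bond becomes a double bond; the members are steps that start from one molecule, taken from two public data sets and computed anew. Membership goes by the changing bonds and by which of them share an atom, not by what else the molecule bears; the largest member has 10 non-hydrogen atoms.

What do you start from? The reactant `C[NH:7][CH2:5][C@H:2](N)[CH:8]=O` is a single open chain, and you can find an aldehyde, a primary amine and a secondary amine in it. Where is the aldehyde? Its carbon is C8, which bears a hydrogen and a doubly bonded oxygen. What sits on C2, the neighbour of C8? You find a primary amino group and a hydrogen there, and C2 is the one stereocentre of the molecule. C5 is a methylene carbon, joining C2 to the nitrogen N7. That nitrogen is the secondary amine, and it bears a methyl group and a hydrogen. At the saddle point, N7, C8, C2 and C5 form a ring of four atoms. What do you get from the one molecule? You get two. In the vinylamine `[CH2:5]=[CH:2]N`, the new double bond joins C2, which bears the amino group and one hydrogen, to C5, which bears two hydrogens. In the formamide `C[NH:7][CH:8]=O`, the new bond joins N7 to C8, and C8 is now the carbon of an amide.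

One level throughout, B3LYP-D3(BJ)/def2-SVP, geometries and harmonic frequencies included; 298.15 K, an ideal gas at 1 atm; in this class one molecule passes through the saddle point; each barrier is taken from the minimum at the reactant end of the path. To the electronic barrier are added the changes in zero-point energy and thermal enthalpy and the entropy term, which is minus the temperature times the change in entropy. -1.1 kcal/mol: that is the correction of this step, whose barrier is 56.0 kcal/mol in electronic energy and 54.9 kcal/mol in free energy. Counted over 387 of the class's steps, the correction has a median of -1.9 kcal/mol; the middle four fifths reach from -3.4 kcal/mol to -0.8 kcal/mol; the step told here lies inside that range. To estimate a further step of this class, take 1.9 kcal/mol off its electronic barrier and expect to be within 1.5 kcal/mol, as for at least four in five counted steps. On this step the rule predicts 54.1 kcal/mol, the calculation finds 54.9 kcal/mol, 0.8 kcal/mol away, inside the margin.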